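`C[C:4](C)=[N:6]/[C:7](C)=[C:8](\C)N`

The bonds to make and break here, by label, are C8-C4, C7-C8, C7-N6 and C4-N6, in `C[C:4](C)=[N:6]/[C:7](C)=[C:8](\C)N>>C[C:4]1(C)[N:6]=[C:7](C)[C:8]1(C)N`. In this step a carbon-carbon bond forms, a carbon-nitrogen single bond becomes a double bond, a carbon-carbon double bond becomes a single bond and a carbon-nitrogen double bond becomes a single bond; the steps of its class, steps that start from one molecule, taken from a public data set and computed anew, all share this pattern of bonds between the same elements. Of a structure only the changing bonds, and which of them have an atom in common, decide on membership; 10 non-hydrogen atoms is the largest member's size.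

The reactant is an open chain of four labelled atoms in a row, C4, N6, C7 and C8, neutral and without any ring. Double bonds sit at the two ends of that chain, one between C4 and N6, the other between C7 and C8, with a single bond joining N6 to C7. C4 carries two methyl groups and C7 carries one. C8 carries a methyl group and an amino group, whose nitrogen is unlabelled and stands outside the changing bonds. N6 bears no hydrogen and no group beyond its two chain neighbours. The outer atoms of the chain, C4 and C8, are the pair that join: C8-C4 forms. C4-N6 drops to a single bond, C7-C8 drops to a single bond, and C7-N6 rises to a double bond. The product is a four-membered ring of three carbons and one nitrogen, with its double bond between N6 and C7; C4 bears its two methyl groups beside two ring bonds, and C8 its methyl and amino groups beside two ring bonds.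

Counted from the minimum at the reactant end of the path: electronic energies, gas phase, geometries from B3LYP-D3(BJ)/def2-SVP throughout. This step's barrier is 38.6 kcal/mol at M06-2X/def2-TZVP and 36.6 kcal/mol at ωB97M-V/def2-TZVP: it moves by -2.0 kcal/mol. That move has a median of -2.1 kcal/mol in its class (289 steps computed alike) and runs from -2.8 kcal/mol to -1.5 kcal/mol in eight of ten: this step lies inside that span. For a next step of this class computed alike, add the class's median to its barrier at M06-2X/def2-TZVP and allow 0.7 kcal/mol either way for the barrier at ωB97M-V/def2-TZVP: eight of ten or more of the counted steps lay inside. If nothing is added, this step's barrier at M06-2X/def2-TZVP is 2.0 kcal/mol off the one at ωB97M-V/def2-TZVP; the sum with the median, 36.5 kcal/mol, is 0.1 kcal/mol off, within the allowance. This step belongs to the 289 steps counted.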